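How high is the barrier of the step `O=c1o[cH:8][cH:1][cH:6][cH:2]1.CCOC(=O)/[CH:3]=[CH:4]/C>>CCOC(=O)[C@@H:3]1[C@H:2]2C(=O)O[C@H:8]([CH:1]=[CH:6]2)[C@H:4]1C`, how long are its two forming bonds at the transition state, and where on the path does that transition state stand?

The forecaster could see the structures and the bonds that change; it could see no number from the calculation. The step drawn here, read from left to right, is a Diels-Alder reaction of a 2-pyrone with an alkene. Partner A is `O=c1[cH:2][cH:6][cH:1][cH:8]o1`, which bears C1, C2, C6 and C8, and partner B is `C/[CH:4]=[CH:3]/C(=O)OCC`, which bears C3 and C4. Partner A is a ring of six atoms with one ring oxygen and one carbonyl group. C8 is bonded to the ring oxygen, and C2 is bonded to the carbonyl carbon. In partner B the ester group stands on C3 and the methyl group stands on C4. Two bonds form, C2-C3 and C8-C4. C6-C1 rises to a double bond, while C3-C4, C2-C6 and C1-C8 each drop to a single bond.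

The forecaster reasoned, mistakenly, that the ring oxygen would make C8 electron-rich and that the neighbouring carbonyl group would leave C2 poorer; in fact these groups make C2 the electron-rich end of the diene and C8 the electron-poor one. It reasoned that the ester group would make C4 the electrophilic end of partner B and would leave C3 less reactive toward a nucleophilic carbon. In its view, pairing the supposed donor end C8 with the acceptor end C4 should then decide the two lengths. The forecaster expected C8-C4 to be the shorter bond at the transition state and C2-C3 the longer one. The forecaster argued that the methyl group on C4 would stretch that bond slightly but that the electronic bias should still win. For the barrier, the forecaster reasoned that partner A would have to give up the delocalisation of its ring. It expected partner B to be only moderately activated because its methyl group would raise its frontier orbital and add bulk. The forecaster judged the transition state central because both forming bonds should still be long.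

Now the calculation. It locates a saddle point with a single imaginary frequency of 512i cm-1. Along the path the bonds change in one stage.

How long are the forming bonds there? The optimised structure has a C2-C3 distance of 2.32 Å at the transition state. The forecast of 2.38 Å for C2-C3 is 0.06 Å longer than the calculated value and counts as a hit. The second forming bond appears with a C8-C4 distance of 2.06 Å. The forecast of 2.14 Å for C8-C4 is 0.08 Å longer than the calculated value and counts as a hit. For comparison, the path ends with a C2-C3 distance of 1.57 Å at the product end of the path and a C8-C4 distance of 1.55 Å.

Where on the path does the saddle point stand? To answer this, note that bond orders are Wiberg bond orders in the IAO basis and charges are IAO charges, at B3LYP-D3(BJ)/def2-SVP. The two new bonds appear as C2-C3 with a bond order of 0.32 at the transition state and C8-C4 with a bond order of 0.46. Within the ring of partner A the computed structure has C6-C1 with a bond order of 1.50, C2-C6 with a bond order of 1.36 and C1-C8 with a bond order of 1.31. The alkene of partner B appears as C3-C4 with a bond order of 1.38. C2-C3 has covered 34% of the way to its product bond order, and C8-C4 has covered 48% of the way to its product bond order. On average the two forming bonds stand at 41% of their change in bond order. Of the stretching of the two forming bonds in the imaginary mode, C2-C3 makes up 32%, and of the stretching of the two forming bonds in the imaginary mode, C8-C4 makes up 68%. The blind forecast that the transition state would be central holds: the transition state is central.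

Energies come next, and unless something else is named, an energy here is an enthalpy at ωB97M-V/def2-TZVP on geometries from B3LYP-D3(BJ)/def2-SVP in the gas phase, and a barrier is counted from the separated molecules. What does it cost to reach this shape? The 24.1 kcal/mol of electronic energy to distort partner A, the 14.3 kcal/mol of electronic energy to distort partner B and the electronic interaction energy of -24.5 kcal/mol between them add up to the barrier of 13.9 kcal/mol in electronic energy above the separated molecules at B3LYP-D3(BJ)/def2-SVP in the gas phase. The overall step has a reaction energy in enthalpy between the separate, relaxed molecules of the two sides at ωB97M-V/def2-TZVP//B3LYP-D3(BJ)/def2-SVP in the gas phase that comes to -25.3 kcal/mol. The medium is the next question. Going from the gas phase to a conductor-like polarizable continuum model of toluene at B3LYP-D3(BJ)/def2-SVP, in electronic energy, moves the barrier, counted from the separated molecules, by 0.6 kcal/mol, which counts as about the same. Going from the gas phase to a conductor-like polarizable continuum model of acetonitrile at B3LYP-D3(BJ)/def2-SVP, in electronic energy, raises the barrier, counted from the separated molecules, by 1.2 kcal/mol.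

Last comes the barrier itself. With the saddle point and the minima on both sides kept as optimised at B3LYP-D3(BJ)/def2-SVP, the barrier in enthalpy above the separated molecules in the gas phase comes to 14.7 kcal/mol at B3LYP-D3(BJ)/def2-SVP, 27.2 kcal/mol at B3LYP/6-31G(d), 19.5 kcal/mol at B3LYP-D3(BJ)/def2-TZVP, 17.7 kcal/mol at ωB97X-D/def2-SVP and 19.2 kcal/mol at ωB97M-V/def2-TZVP. The blind forecast of 27.0 kcal/mol for the barrier in enthalpy above the separated molecules at ωB97M-V/def2-TZVP//B3LYP-D3(BJ)/def2-SVP in the gas phase lies 7.8 kcal/mol over the calculated value.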